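Reading `[H]/N=[C:6](/[NH:8][CH:3]=O)[CH3:4]>>O=[CH:3][CH3:4].N=[C:6]=[NH:8]` as drawn: the reactant `[H]/N=[C:6](\[CH3:4])[NH:8][CH:3]=O` is an open-chain molecule of six non-hydrogen atoms, with no ring and no formal charge. C6 carries a methyl group, C4, a doubly bonded nitrogen with its one hydrogen, and N8. N8 bears one hydrogen and a formyl group, whose carbon is C3. A carbon-carbon bond forms, a carbon-carbon bond breaks, a carbon-nitrogen bond breaks and a carbon-nitrogen single bond becomes a double bond: this step and the other members of its class, steps that start from one molecule, taken from two public data sets and computed anew, share this pattern of bonds. For the class it counts which bonds change and which of them share an atom, nothing else in the molecule; no member has more than 10 non-hydrogen atoms. One molecule goes in and two come out: acetaldehyde `[CH3:4][CH:3]=O` and carbodiimide `N=[C:6]=[NH:8]`. The methyl group changes partner: C4-C6 breaks and C4-C3 forms. N8-C3 breaks as well, and C6-N8 rises to a double bond. The new bond C4-C3 shares C4 with C4-C6 and C3 with N8-C3. At the saddle point, C3, C4, C6 and N8 form a ring of four atoms. In the aldehyde, C3 now bears the methyl group in place of N8. In the carbodiimide, C6 now bears two doubly bonded nitrogens and nothing else. Electronic energies in the gas phase, barriers from the minimum at the reactant end of the path; both levels on geometries from B3LYP-D3(BJ)/def2-SVP. At M06-2X/def2-TZVP this step's barrier is 97.5 kcal/mol, at ωB97M-V/def2-TZVP 98.0 kcal/mol: a move by +0.5 kcal/mol. Among the 162 steps of its class computed alike the median move is -0.3 kcal/mol; between -1.4 kcal/mol and +1.0 kcal/mol lie eight of ten: this step lies inside that span. In the median the class hardly moves, by -0.3 kcal/mol: what matters is the allowance; for a next step computed alike expect the barrier at ωB97M-V/def2-TZVP within 1.3 kcal/mol of its barrier at M06-2X/def2-TZVP plus the class's median: it held in eight of ten or more of these steps. This step's own barriers, 97.5 kcal/mol at M06-2X/def2-TZVP and 98.0 kcal/mol at ωB97M-V/def2-TZVP, differ by 0.5 kcal/mol; with the median added the sum reads 97.2 kcal/mol and misses by 0.8 kcal/mol: within the allowance; here the barrier at M06-2X/def2-TZVP taken as it is lies nearer than the sum. This step is one of the 162 steps counted.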